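Question: which bonds change in `C/[N:2]=[CH:7]/[CH:4]=[C:1](/c1cccc([N+](=O)[O-])c1)[O:3][C:9](C)=O>>C[N:2](/[CH:7]=[CH:4]\[C:1](c1cccc([N+](=O)[O-])c1)=[O:3])[C:9](C)=O`, and what is the molecule on each side?

Answer: N2-C9 has to be made and O3-C9 has to be broken. The step drawn here, read from left to right, is a 1,5-shift of an acyl group from oxygen to nitrogen.

The reactant joins two functions in one chain: an imine, with N2 double-bonded to C7, and an enol acetate, with C4 double-bonded to C1 and O3 on C1. A single bond links C7 to C4, and O3 and N2 are the two ends of a chain through C1, C4 and C7. As drawn, C7 and O3 stand on the same side of the double bond between C4 and C1. N2 carries a methyl group, and C1 carries a phenyl ring with a nitro group meta to C1. C9 is the carbonyl carbon of the acetyl group, and its single bond to O3 is the ester link.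

The product is an aryl ketone that is also an enamide. The new bond N2-C9 makes N2 an amide nitrogen, with the acetyl group on it. With O3-C9 lost, O3 is the ketone oxygen on C1: C1-O3 rises to a double bond, and C4-C1 drops to a single bond. C7-C4 rises to a double bond, and N2-C7 drops to a single bond. As drawn, N2 and C1 stand on the same side of the double bond between C7 and C4.

The level is B3LYP-D3(BJ)/def2-SVP in the gas phase, for geometries and harmonic frequencies too; in this class one molecule becomes another; for both reaction energies the reactant side's energy is taken off the product side's: a difference between the reactant and the product, each at its lowest located minimum. In electronic energy the reaction energy is -12.3 kcal/mol, with zero-point energy -10.8 kcal/mol: this step's correction comes to +1.5 kcal/mol. The correction is a change in zero-point energy, the energy that every vibration keeps even at absolute zero: no molecule is gained or lost here, so the correction reflects stiffer or softer vibrations, not more or fewer of them. Whatever the class, over 14,077 computed steps in which one molecule becomes another, the largest with 26 non-hydrogen atoms, the median correction is 0.0 kcal/mol, four in five from -0.9 kcal/mol to +1.8 kcal/mol; for a step whose class is not counted, that gives: the electronic reaction energy as it stands, margin 1.8 kcal/mol. +0.8 kcal/mol is the median correction of 156 counted steps of this one class; four in five of them lie from +0.3 kcal/mol to +1.3 kcal/mol; the step told here stands over that range. The reaction energy with zero-point energy of a further step of this class is estimated by its electronic reaction energy plus 0.8 kcal/mol, the margin being 0.5 kcal/mol, as far as that range reaches from the median; what the margin covers is the correction's spread, not the error of a reaction energy. Here the rule by the count of molecules leaves -12.3 kcal/mol as it stands, and the calculation gives -10.8 kcal/mol: a gap of 1.5 kcal/mol, inside that rule's margin of 1.8 kcal/mol. The class's rule yields -12.3 kcal/mol plus 0.8 kcal/mol, that is -11.5 kcal/mol, and leaves 0.7 kcal/mol to the computed -10.8 kcal/mol: outside the class's margin of 0.5 kcal/mol; here the class's rule comes nearer.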